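Begin with the ring of atoms in which the bonds change: at the saddle point of `F/[CH:6]=[CH:3]/[CH:4]=[CH2:7].FC(F)[CH:8]=[O:2]>>FC(F)[C@H:8]1[CH2:7][CH:4]=[CH:3][C@H:6](F)[O:2]1` the reacting atoms form a ring of six, and the transition state is exo, with the difluoromethyl group as the reference group. What can you read off the drawing? C7, the methylene end of the diene, closes a new bond to C8, the carbonyl carbon carrying the difluoromethyl group. O2 closes a new bond to C6, the carbon carrying fluorine. So two bonds form, C7-C8 and C6-O2. C8-O2 drops to a single bond, C7-C4 drops to a single bond, C3-C6 drops to a single bond, and C4-C3 rises to a double bond. The step drawn here, read from left to right, is a hetero-Diels-Alder reaction of a diene with a heterodienophile.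

The saddle point and the minima on both sides were optimised at B3LYP-D3(BJ)/def2-SVP, and every other level is a single point on those geometries. How high is the barrier, then, and what does each level make of it? Unless the sentence names something else, read every energy as electronic energy at B3LYP-D3(BJ)/def2-SVP in the gas phase and every barrier as measured from the separated molecules.

Start at the geometry's own level, where the calculation finds a barrier that comes to 9.9 kcal/mol in electronic energy above the separated molecules at B3LYP-D3(BJ)/def2-SVP in the gas phase. Now strip off the dispersion term. You then meet a barrier that comes to 16.8 kcal/mol in electronic energy above the separated molecules at B3LYP/def2-SVP//B3LYP-D3(BJ)/def2-SVP in the gas phase. Put the dispersion term back and change the basis set, and you arrive at a barrier that comes to 9.0 kcal/mol in electronic energy above the separated molecules at B3LYP-D3(BJ)/6-31G(d)//B3LYP-D3(BJ)/def2-SVP in the gas phase. On that basis set, a different functional brings a barrier that comes to 11.0 kcal/mol in electronic energy above the separated molecules at M06-2X/6-31G(d)//B3LYP-D3(BJ)/def2-SVP in the gas phase. A further functional on a further basis set yields a barrier that comes to 12.1 kcal/mol in electronic energy above the separated molecules at PBE0-D3(BJ)/def2-TZVP//B3LYP-D3(BJ)/def2-SVP in the gas phase. Back on the first basis set, one last functional yields a barrier that comes to 13.6 kcal/mol in electronic energy above the separated molecules at ωB97X-D/def2-SVP//B3LYP-D3(BJ)/def2-SVP in the gas phase.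

Now the other end of the step. How much energy separates the product from the two starting molecules? The same sequence of levels opens with a reaction energy that comes to -41.9 kcal/mol in electronic energy between the separate, relaxed molecules of the two sides at B3LYP-D3(BJ)/def2-SVP in the gas phase. Next you have a reaction energy that comes to -36.3 kcal/mol in electronic energy between the separate, relaxed molecules of the two sides at B3LYP/def2-SVP//B3LYP-D3(BJ)/def2-SVP in the gas phase. The change of basis set brings a reaction energy that comes to -41.7 kcal/mol in electronic energy between the separate, relaxed molecules of the two sides at B3LYP-D3(BJ)/6-31G(d)//B3LYP-D3(BJ)/def2-SVP in the gas phase. The next level carries a reaction energy that comes to -49.3 kcal/mol in electronic energy between the separate, relaxed molecules of the two sides at M06-2X/6-31G(d)//B3LYP-D3(BJ)/def2-SVP in the gas phase. Then comes a reaction energy that comes to -44.5 kcal/mol in electronic energy between the separate, relaxed molecules of the two sides at PBE0-D3(BJ)/def2-TZVP//B3LYP-D3(BJ)/def2-SVP in the gas phase. The sequence closes with a reaction energy that comes to -47.6 kcal/mol in electronic energy between the separate, relaxed molecules of the two sides at ωB97X-D/def2-SVP//B3LYP-D3(BJ)/def2-SVP in the gas phase.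

How large is each shift in the barrier against the geometry's own level? Take the dispersion term as the opening case: at B3LYP-D3(BJ)/def2-SVP, in electronic energy, the D3(BJ) dispersion term lowers the barrier, counted from the separated molecules, by 6.9 kcal/mol. Look next at the change of basis set: from B3LYP-D3(BJ)/def2-SVP to B3LYP-D3(BJ)/6-31G(d)//B3LYP-D3(BJ)/def2-SVP the barrier, counted from the separated molecules, moves by 0.9 kcal/mol: the two values count as about the same; both barriers are in electronic energy in the gas phase. Then you turn to the second functional: from B3LYP-D3(BJ)/def2-SVP to M06-2X/6-31G(d)//B3LYP-D3(BJ)/def2-SVP the barrier, counted from the separated molecules, rises by 1.1 kcal/mol; both barriers are in electronic energy in the gas phase. The third functional comes next: from B3LYP-D3(BJ)/def2-SVP to PBE0-D3(BJ)/def2-TZVP//B3LYP-D3(BJ)/def2-SVP the barrier, counted from the separated molecules, rises by 2.2 kcal/mol; both barriers are in electronic energy in the gas phase. And the fourth closes the series: from B3LYP-D3(BJ)/def2-SVP to ωB97X-D/def2-SVP//B3LYP-D3(BJ)/def2-SVP the barrier, counted from the separated molecules, rises by 3.7 kcal/mol; both barriers are in electronic energy in the gas phase.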